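What sits on the reacting atoms? The drawing tells that much: `C[C:9](=[CH2:1])[CH2:4][S@:2](C)=[N:7]C(=O)c1cccnc1>>C[C:9]([CH2:1][N:7](C(=O)c1cccnc1)[S:2]C)=[CH2:4]`. S2 carries a methyl group and is double-bonded to N7, and N7 carries an acyl group whose carbonyl stands on a pyridine ring. C4 is a methylene group between S2 and C9. C9 carries a methyl group and a double bond to the methylene end C1. From left to right, C1-N7 forms and C4-S2 breaks. C9-C4 rises to a double bond, and C1-C9 and S2-N7 drop to single bonds. As drawn, from left to right, this step is a [2,3] rearrangement of an allyl sulfilimine to an N-allyl sulfenamide.

The drawing stops there. It gives no height for the barrier and no energy for the change, and a careful reader must also ask whose height is meant, for a barrier belongs to a level. The saddle point and the minima on both sides were optimised at B3LYP-D3(BJ)/def2-SVP, and every other level in what comes is a single point on those structures. Energies are given in electronic energy at B3LYP-D3(BJ)/def2-SVP in the gas phase and a barrier is counted from the reactant at its lowest located minimum, unless something else is named. How high is the barrier at the geometry's own level? The calculation finds a barrier that comes to 13.9 kcal/mol above the reactant at its lowest located minimum, in electronic energy at B3LYP-D3(BJ)/def2-SVP in the gas phase. What separates the two ends of the step? They stand apart by a -22.0 kcal/mol reaction energy between the reactant and the product, each at its lowest located minimum, in electronic energy at B3LYP-D3(BJ)/def2-SVP in the gas phase.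

Does either number stay put when the level changes? Take M06-2X/6-311+G(d,p) first. This single point yields a barrier that comes to 20.9 kcal/mol above the reactant at its lowest located minimum, in electronic energy at M06-2X/6-311+G(d,p)//B3LYP-D3(BJ)/def2-SVP in the gas phase. For the step as a whole it yields a -19.8 kcal/mol reaction energy between the reactant and the product, each at its lowest located minimum, in electronic energy at M06-2X/6-311+G(d,p)//B3LYP-D3(BJ)/def2-SVP in the gas phase. How large is the shift in the barrier? Going from B3LYP-D3(BJ)/def2-SVP to M06-2X/6-311+G(d,p)//B3LYP-D3(BJ)/def2-SVP, in electronic energy in the gas phase, raises the barrier, counted from the reactant at its lowest located minimum, by 7.0 kcal/mol.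

What does ωB97X-D/6-311+G(d,p), with the same basis set in its name, make of these structures? Its result is a barrier that comes to 21.7 kcal/mol above the reactant at its lowest located minimum, in electronic energy at ωB97X-D/6-311+G(d,p)//B3LYP-D3(BJ)/def2-SVP in the gas phase. The two ends of the step come with a -19.9 kcal/mol reaction energy between the reactant and the product, each at its lowest located minimum, in electronic energy at ωB97X-D/6-311+G(d,p)//B3LYP-D3(BJ)/def2-SVP in the gas phase. Again the shift has to be asked for: going from B3LYP-D3(BJ)/def2-SVP to ωB97X-D/6-311+G(d,p)//B3LYP-D3(BJ)/def2-SVP, in electronic energy in the gas phase, raises the barrier, counted from the reactant at its lowest located minimum, by 7.8 kcal/mol.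

One single point remains. On the same structures it has a barrier that comes to 24.9 kcal/mol above the reactant at its lowest located minimum, in electronic energy at ωB97M-V/def2-TZVP//B3LYP-D3(BJ)/def2-SVP in the gas phase. For reactant and product it has a -15.5 kcal/mol reaction energy between the reactant and the product, each at its lowest located minimum, in electronic energy at ωB97M-V/def2-TZVP//B3LYP-D3(BJ)/def2-SVP in the gas phase. And the shift here? Going from B3LYP-D3(BJ)/def2-SVP to ωB97M-V/def2-TZVP//B3LYP-D3(BJ)/def2-SVP, in electronic energy in the gas phase, raises the barrier, counted from the reactant at its lowest located minimum, by 11.0 kcal/mol.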